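Bonds to make and break in `C[C:6](C)=[CH:4]O.C=[CH:8][NH2:7]>>C=[CH:8][C:6](C)(C)[C@@H:4](O)[NH2:7]`: C6-C8 forms, C4-N7 forms, N7-C8 breaks, and C6-C4 drops to a single bond. Reading the drawing: on the left, C6 carries two methyl groups and is double-bonded to C4, which carries the hydroxyl group. In the partner, C8 carries the amino group, with N7 as its nitrogen, and is double-bonded to a methylene end. In the product, C4 holds both the hydroxyl group and N7, while C6 holds its two methyl groups, C4 and C8. C8 still has its double bond to the methylene end. So N7 moves from C8 to C4, and C8 ends up bonded to C6.

At the saddle point the reacting atoms C6, C4, N7 and C8 form a ring of four atoms. That saddle point and the minima on both sides were optimised at B3LYP-D3(BJ)/def2-SVP in the gas phase. The other levels, B3LYP/def2-SVP, M06-2X/def2-TZVP and ωB97M-V/def2-TZVP, are single points on those geometries.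

Questions for my notes: how high does this saddle point stand above the separated molecules? How far does that number differ from level to level on the same structures? What does the dispersion term do to it?

The level is B3LYP-D3(BJ)/def2-SVP in the gas phase and the energies are given in electronic energy, unless something else is named; a barrier is counted from the separated molecules.

Shifts go down here ahead of the barriers. For the dispersion term, at B3LYP-D3(BJ)/def2-SVP, in electronic energy, the D3(BJ) dispersion term lowers the barrier, counted from the separated molecules, by 7.1 kcal/mol. On to the two remaining levels. Going from B3LYP-D3(BJ)/def2-SVP to M06-2X/def2-TZVP//B3LYP-D3(BJ)/def2-SVP, in electronic energy in the gas phase, raises the barrier, counted from the separated molecules, by 3.9 kcal/mol. For the other one, going from B3LYP-D3(BJ)/def2-SVP to ωB97M-V/def2-TZVP//B3LYP-D3(BJ)/def2-SVP, in electronic energy in the gas phase, raises the barrier, counted from the separated molecules, by 3.1 kcal/mol.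

Now the barriers themselves, in the same order, starting from the geometry's own level. The starting entry is a barrier in electronic energy above the separated molecules at B3LYP-D3(BJ)/def2-SVP in the gas phase that comes to 56.4 kcal/mol. Next in my notes stands a barrier in electronic energy above the separated molecules at B3LYP/def2-SVP//B3LYP-D3(BJ)/def2-SVP in the gas phase that comes to 63.4 kcal/mol. Then comes a barrier in electronic energy above the separated molecules at M06-2X/def2-TZVP//B3LYP-D3(BJ)/def2-SVP in the gas phase that comes to 60.3 kcal/mol. The closing entry for this saddle point is a barrier in electronic energy above the separated molecules at ωB97M-V/def2-TZVP//B3LYP-D3(BJ)/def2-SVP in the gas phase that comes to 59.5 kcal/mol.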